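`C/[CH:7]=[CH:2]\OC(F)(F)F.N#Cc1ccc([C:6](=[O:10])[O:8][OH:1])cc1`

On the alkene, C2 carries a trifluoromethoxy group and C7 carries a methyl group, with the double bond C7-C2 between them. On the peracid, C6 is attached to an aryl ring that bears a cyano group in the para position; C6 also holds the doubly bonded O10 and the single-bonded O8, which leads on to O1 and H1. The step is drawn as `C/[CH:7]=[CH:2]\OC(F)(F)F.N#Cc1ccc([C:6](=[O:10])[O:8][OH:1])cc1>>C[C@@H:7]1[C@H:2](OC(F)(F)F)[O:1]1.N#Cc1ccc([C:6]([OH:10])=[O:8])cc1`. The step drawn here, read from left to right, is an epoxidation of an alkene by a peracid (the Prilezhaev reaction). As drawn, C7-O1 and C2-O1 form, O1-O8 and O1-H1 break, and H1-O10 forms; C7-C2 drops to a single bond, C6-O10 drops to a single bond, and O8-C6 rises to a double bond.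

From the structures, the oxygen on C2 should donate to the alkene, but the forecaster reasoned that the trifluoromethyl group would largely cancel that donation. The methyl group should add a small boost. The forecaster judged that the alkene would behave roughly like a simple disubstituted alkene. The cyano group should make the peracid more electrophilic, and it should lower the barrier somewhat. The forecaster reasoned from this pairing to a barrier height. The forecaster also reasoned that the step would trade a weak oxygen-oxygen bond and the alkene pi bond for two strong carbon-oxygen bonds, and one oxygen-hydrogen bond for another. The forecaster expected a strongly exothermic step, and it assumed that the trifluoromethoxy group would change that little.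

In what comes next, unless something else is named, an energy here is an electronic energy at ωB97M-V/def2-TZVP on geometries from B3LYP-D3(BJ)/def2-SVP in the gas phase, and a barrier is counted from the separated molecules. For the saddle point, the calculation finds a 21.8 kcal/mol barrier in electronic energy above the separated molecules at ωB97M-V/def2-TZVP//B3LYP-D3(BJ)/def2-SVP in the gas phase. The blind forecast of 14.0 kcal/mol for the barrier in electronic energy above the separated molecules at ωB97M-V/def2-TZVP//B3LYP-D3(BJ)/def2-SVP in the gas phase came out 7.8 kcal/mol too low.

Zero-point energy is the vibrational energy that a molecule keeps even in its lowest vibrational state, and a bare electronic energy leaves it out. With this term included, the step shows a 21.6 kcal/mol barrier in electronic energy with zero-point energy above the separated molecules at ωB97M-V/def2-TZVP//B3LYP-D3(BJ)/def2-SVP in the gas phase. Enthalpy comes next, with a 21.6 kcal/mol barrier in enthalpy above the separated molecules at ωB97M-V/def2-TZVP//B3LYP-D3(BJ)/def2-SVP in the gas phase. The free energy opens with a 33.1 kcal/mol barrier in free energy (harmonic, 1 atm) above the separated molecules at ωB97M-V/def2-TZVP//B3LYP-D3(BJ)/def2-SVP in the gas phase. The treatment of the low modes then gives a 35.1 kcal/mol barrier in free energy (low modes after Grimme, 1 atm) above the separated molecules at ωB97M-V/def2-TZVP//B3LYP-D3(BJ)/def2-SVP in the gas phase. The standard state is the last choice: the harmonic treatment gives a 31.2 kcal/mol barrier in free energy (harmonic, 1 M) above the separated molecules at ωB97M-V/def2-TZVP//B3LYP-D3(BJ)/def2-SVP in the gas phase, and the low-mode treatment gives a 33.2 kcal/mol barrier in free energy (low modes after Grimme, 1 M) above the separated molecules at ωB97M-V/def2-TZVP//B3LYP-D3(BJ)/def2-SVP in the gas phase. On the geometry's own footing, going from electronic energy to free energy (harmonic, 1 M) at B3LYP-D3(BJ)/def2-SVP in the gas phase raises the barrier, counted from the separated molecules, by 9.4 kcal/mol.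

The same structures can also be taken to other levels of theory. With the saddle point and the minima on both sides kept as optimised at B3LYP-D3(BJ)/def2-SVP, the barrier in electronic energy above the separated molecules in the gas phase comes to 10.2 kcal/mol at B3LYP-D3(BJ)/def2-SVP, 12.8 kcal/mol at B3LYP-D3(BJ)/def2-TZVP, 19.6 kcal/mol at ωB97X-D/6-311+G(d,p), 21.9 kcal/mol at ωB97X-D/def2-TZVP and 21.8 kcal/mol at ωB97M-V/def2-TZVP. Measured from the starting point of this series, in electronic energy in the gas phase, the change from B3LYP-D3(BJ)/def2-SVP to B3LYP-D3(BJ)/def2-TZVP//B3LYP-D3(BJ)/def2-SVP raises the barrier, counted from the separated molecules, by 2.6 kcal/mol. A change of functional brings the next comparison: in electronic energy in the gas phase, the change from B3LYP-D3(BJ)/def2-SVP to ωB97X-D/6-311+G(d,p)//B3LYP-D3(BJ)/def2-SVP raises the barrier, counted from the separated molecules, by 9.4 kcal/mol. Along the same line of comparison, in electronic energy in the gas phase, the change from B3LYP-D3(BJ)/def2-SVP to ωB97X-D/def2-TZVP//B3LYP-D3(BJ)/def2-SVP raises the barrier, counted from the separated molecules, by 11.7 kcal/mol.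

The remaining question is where the step leads. The path ends with a reaction energy in electronic energy between the minima at the two ends of the path at ωB97M-V/def2-TZVP//B3LYP-D3(BJ)/def2-SVP in the gas phase that comes to -56.8 kcal/mol. Its counterpart is a reaction energy in electronic energy between the minima at the two ends of the path at B3LYP-D3(BJ)/def2-SVP in the gas phase that comes to -56.0 kcal/mol. The free molecules show a reaction energy in electronic energy between the separate, relaxed molecules of the two sides at ωB97M-V/def2-TZVP//B3LYP-D3(BJ)/def2-SVP in the gas phase that comes to -54.6 kcal/mol. The blind forecast of -50.0 kcal/mol for the reaction energy in electronic energy between the separate, relaxed molecules of the two sides at ωB97M-V/def2-TZVP//B3LYP-D3(BJ)/def2-SVP in the gas phase came out 4.6 kcal/mol too high.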